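Let us begin with the groups on the reacting atoms in `FC(F)(F)[C:5]#[N+:7][S-:9].C/[CH:3]=[N:6]/c1ccc(F)cc1>>C[C@H:3]1[C:5](C(F)(F)F)=[N:7][S:9][N:6]1c1ccc(F)cc1`. On the left, C5 carries the trifluoromethyl group and is drawn with a triple bond to N7, which bears a formal positive charge; N7 ends in S9, which bears a formal negative charge. In the imine, C3 carries a methyl group and a hydrogen, and N6 carries a phenyl ring with fluorine para to N6. As drawn, from left to right, this step is a 1,3-dipolar cycloaddition of a nitrile sulfide to an imine. This way round is computed here as a rival to the other one; whether partners of these two kinds take it in an experiment is not said here.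

The product as drawn holds a five-membered ring of C3, C5, N7, S9 and N6. C5-C3 forms as a new bond, and S9-N6 forms as the other. C5-N7 is drawn as a double bond on the right, and C3-N6 drops to a single bond.

The saddle point and the minima on both sides were optimised at B3LYP-D3(BJ)/def2-SVP in the gas phase. Every other level here is a single point on those structures. So we have two open questions. How high is the barrier, and what is the reaction energy? How far do these numbers differ from level to level?

One convention comes before any energy: energies are given in electronic energy at B3LYP-D3(BJ)/def2-SVP in the gas phase, unless something else is named, and a barrier is counted from the separated molecules. We start with the geometry's own level, where the calculation finds a 3.3 kcal/mol barrier in electronic energy above the separated molecules at B3LYP-D3(BJ)/def2-SVP in the gas phase. For the whole step it has a -35.6 kcal/mol reaction energy in electronic energy between the separate, relaxed molecules of the two sides at B3LYP-D3(BJ)/def2-SVP in the gas phase.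

Next on the board is the same functional with another basis set. Here the saddle point comes out with a 3.4 kcal/mol barrier in electronic energy above the separated molecules at B3LYP-D3(BJ)/6-31G(d)//B3LYP-D3(BJ)/def2-SVP in the gas phase. The step itself carries a -35.5 kcal/mol reaction energy in electronic energy between the separate, relaxed molecules of the two sides at B3LYP-D3(BJ)/6-31G(d)//B3LYP-D3(BJ)/def2-SVP in the gas phase. Going from B3LYP-D3(BJ)/def2-SVP to B3LYP-D3(BJ)/6-31G(d)//B3LYP-D3(BJ)/def2-SVP, in electronic energy in the gas phase, moves the barrier, counted from the separated molecules, by 0.1 kcal/mol, which counts as about the same.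

A third level uses that basis set as well. The calculation now has a 13.5 kcal/mol barrier in electronic energy above the separated molecules at B3LYP/6-31G(d)//B3LYP-D3(BJ)/def2-SVP in the gas phase. Beside it stands a -25.0 kcal/mol reaction energy in electronic energy between the separate, relaxed molecules of the two sides at B3LYP/6-31G(d)//B3LYP-D3(BJ)/def2-SVP in the gas phase. Going from B3LYP-D3(BJ)/def2-SVP to B3LYP/6-31G(d)//B3LYP-D3(BJ)/def2-SVP, in electronic energy in the gas phase, raises the barrier, counted from the separated molecules, by 10.2 kcal/mol.

Now we turn to a second functional and take its three basis sets in turn. The opening entry is an 8.8 kcal/mol barrier in electronic energy above the separated molecules at M06-2X/6-31G(d)//B3LYP-D3(BJ)/def2-SVP in the gas phase. With it comes a -41.6 kcal/mol reaction energy in electronic energy between the separate, relaxed molecules of the two sides at M06-2X/6-31G(d)//B3LYP-D3(BJ)/def2-SVP in the gas phase. Going from B3LYP-D3(BJ)/def2-SVP to M06-2X/6-31G(d)//B3LYP-D3(BJ)/def2-SVP, in electronic energy in the gas phase, raises the barrier, counted from the separated molecules, by 5.5 kcal/mol.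

The second basis set brings a 9.4 kcal/mol barrier in electronic energy above the separated molecules at M06-2X/6-311+G(d,p)//B3LYP-D3(BJ)/def2-SVP in the gas phase. We write next to it a -40.7 kcal/mol reaction energy in electronic energy between the separate, relaxed molecules of the two sides at M06-2X/6-311+G(d,p)//B3LYP-D3(BJ)/def2-SVP in the gas phase. Going from B3LYP-D3(BJ)/def2-SVP to M06-2X/6-311+G(d,p)//B3LYP-D3(BJ)/def2-SVP, in electronic energy in the gas phase, raises the barrier, counted from the separated molecules, by 6.1 kcal/mol.

The third basis set closes the board with an 11.8 kcal/mol barrier in electronic energy above the separated molecules at M06-2X/def2-TZVP//B3LYP-D3(BJ)/def2-SVP in the gas phase. Its partner entry is a -40.0 kcal/mol reaction energy in electronic energy between the separate, relaxed molecules of the two sides at M06-2X/def2-TZVP//B3LYP-D3(BJ)/def2-SVP in the gas phase. Going from B3LYP-D3(BJ)/def2-SVP to M06-2X/def2-TZVP//B3LYP-D3(BJ)/def2-SVP, in electronic energy in the gas phase, raises the barrier, counted from the separated molecules, by 8.5 kcal/mol.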